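`C[C:4]1([CH3:9])C[C:1](O)=[N:8][O:7]1`

Student: If one methyl group on C4 is swapped for a hydroxy group, what happens to the barrier for moving the other methyl across the ring?

Tutor: Begin with the drawings. The methyl member is `C[C:4]1([CH3:9])C[C:1](O)=[N:8][O:7]1` and the hydroxy member is `O[C:1]1=[N:8][O:7][C:4](O)([CH3:9])C1`. Each is a five-membered ring. C4 is a saturated ring carbon bonded to the ring oxygen O7, and it carries the migrating methyl carbon C9 plus one further group. C1 bears a hydroxy group and is doubly bonded to N8. In the step C4-C9 breaks and C9-C1 forms. The product, `C[C-:4]1C[C@@:1](O)([CH3:9])[N:8]=[O+:7]1` for the methyl member, is drawn with a formal negative charge on C4 and a formal positive charge on O7. The group that varies stands directly on C4, an atom that gives up a bond, and it stays there when C9 has gone.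

From the structures alone, the forecaster pictured C4 taking on ylide and carbene-like character already during the migration. It reasoned that an oxygen lone pair on C4 would push C9 away and would steady the centre left at C4. A methyl group in that place was thought to offer only weak help. The forecaster judged the receiving end C1 to be alike in both members, so it expected the difference to arise at C4. It expected the hydroxy member to have the lower barrier, with a clear gap.

On conventions, what follows is electronic energy at ωB97M-V/def2-TZVP on geometries from B3LYP-D3(BJ)/def2-SVP in the gas phase wherever nothing else is named, with each barrier counted from the minimum at the reactant end of the path. As to which member comes first, the blind forecast that the hydroxy member would have the lower barrier does not hold: the barrier in electronic energy above the minimum at the reactant end of the path at ωB97M-V/def2-TZVP//B3LYP-D3(BJ)/def2-SVP in the gas phase for the methyl member, 82.7 kcal/mol, is lower than that for the hydroxy member, 84.1 kcal/mol. Stated as a difference, the barrier in electronic energy above the minimum at the reactant end of the path at ωB97M-V/def2-TZVP//B3LYP-D3(BJ)/def2-SVP in the gas phase of the hydroxy member lies 1.4 kcal/mol above that of the methyl member. For the size of that separation, the blind forecast of 5.0 kcal/mol for the gap by which the hydroxy member would lie below the other, both barriers taken in electronic energy above the minimum at the reactant end of the path at ωB97M-V/def2-TZVP//B3LYP-D3(BJ)/def2-SVP in the gas phase, came out 6.4 kcal/mol too large.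

Now the two transition states; bond orders are Wiberg bond orders in the IAO basis, at B3LYP-D3(BJ)/def2-SVP. For C4-C9 and C9-C1, the two members are about the same in the mean share of their change in bond order that the two forming and breaking bonds have made, the share of its change in bond order that C9-C1 has made, the share of its change in bond order that C4-C9 has made and the synchronicity, all at the transition state.

Where does the step end? At the product side, the reaction energy in electronic energy between the minima at the two ends of the path at ωB97M-V/def2-TZVP//B3LYP-D3(BJ)/def2-SVP in the gas phase for the hydroxy member, 43.7 kcal/mol, is lower than that for the methyl member, 45.4 kcal/mol.

The geometry's own level can be consulted too. There the methyl member has a 78.7 kcal/mol barrier in electronic energy above the minimum at the reactant end of the path at B3LYP-D3(BJ)/def2-SVP in the gas phase for the methyl member. The hydroxy member shows an 80.2 kcal/mol barrier in electronic energy above the minimum at the reactant end of the path at B3LYP-D3(BJ)/def2-SVP in the gas phase for the hydroxy member.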